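`C/[C:6](N)=[N:9]/C[C:5](O)=[O:1]`

The bonds to make and to cut lie among four atoms, C5, O1, C6 and N9, in `C/[C:6](N)=[N:9]/C[C:5](O)=[O:1]>>C[C@@:6]1(N)[O:1][C@:5]2(O)C[N:9]21`. The class of this step gathers steps that start from one molecule, drawn from two public data sets and recomputed alike, in each of which, as here, a carbon-nitrogen bond forms, a carbon-oxygen bond forms, a carbon-nitrogen double bond becomes a single bond and a carbon-oxygen double bond becomes a single bond. Of a structure only the changing bonds, and which of them have an atom in common, decide on membership; 8 non-hydrogen atoms is the largest member's size. The reactant is one open chain, an amidine and a carboxylic acid joined through a single methylene carbon. C6 is the amidine carbon: it carries a methyl group and an amino group, and its double bond runs to N9. N9 carries the methylene carbon, whose other bond goes to C5. C5 is the acid carbon, with a hydroxyl group and a double bond to O1. C5-N9 forms, joining N9 to the acid carbon. C6-O1 forms, joining the carbonyl oxygen to the amidine carbon. C5-O1 drops to a single bond, and C6-N9 drops to a single bond. The product is a fused bicycle with two new rings that share the bond between C5 and N9: a four-membered ring of C5, O1, C6 and N9, and a three-membered ring of C5, N9 and the methylene carbon. C6 now bears its methyl and amino groups along with O1 and N9, C5 bears its hydroxyl group and the methylene carbon along with O1 and N9, and N9 has three single bonds. Barriers from the minimum at the reactant end of the path, in electronic energy, in the gas phase, on geometries optimised at B3LYP-D3(BJ)/def2-SVP. Between B3LYP-D3(BJ)/def2-SVP and ωB97M-V/def2-TZVP this step's barrier moves by -3.8 kcal/mol: from 66.8 kcal/mol to 63.0 kcal/mol. In its class, 36 steps computed alike, the same change comes to -4.5 kcal/mol in the median and to between -8.3 kcal/mol and -3.0 kcal/mol in eight of ten: this step lies inside that span. For a next step of this class computed alike, add the class's median to its barrier at B3LYP-D3(BJ)/def2-SVP and allow 3.8 kcal/mol either way for the barrier at ωB97M-V/def2-TZVP: the sum lay that near in eight of ten or more of the steps counted. Taken as it is, this step's barrier at B3LYP-D3(BJ)/def2-SVP misses the one at ωB97M-V/def2-TZVP by 3.8 kcal/mol; adding the median gives 62.3 kcal/mol and leaves 0.7 kcal/mol: within the allowance. This step is itself among the 36 steps counted.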